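`O=[N+]([O-])c1ccc(-[c:2]2[n:8][n:9][cH:7][n:10][n:4]2)cc1.[CH:6]#[CH:11]`

The bonds we have to make are C2-C6 and C7-C11, and the step is written as `O=[N+]([O-])c1ccc(-[c:2]2[n:8][n:9][cH:7][n:10][n:4]2)cc1.[CH:6]#[CH:11]>>O=[N+]([O-])c1ccc([C@@:2]23[N:8]=[N:9][C@@H:7]([N:10]=[N:4]2)[CH:11]=[CH:6]3)cc1`. As drawn, from left to right, this step is a Diels-Alder reaction of an azine with an alkyne.

Let us read the drawing slowly. The left molecule holds a six-membered ring of four nitrogens and two carbons: going round it we meet C2, N8, N9, C7, N10 and N4. C2 carries the nitrophenyl ring, C7 carries a hydrogen, and these two carbons stand opposite each other across the ring. The right molecule is acetylene, with its carbons labelled C6 and C11. As drawn, no bond has to break outright; what changes is the character of the bonds that are already there. On the right side of the arrow, C2-N4, C2-N8, N10-C7 and N9-C7 are single bonds, and N4-N10 and N8-N9 are double bonds. C6-C11 is triple on the left and double on the right. The new skeleton has C2 and C7 as bridgeheads, joined by three bridges of two atoms each: N8 and N9, N4 and N10, C6 and C11.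

What we want from the calculation is the height of the top of this path and the place of that top. To fix terms, unless something else is named, barriers are counted from the complex of the two partners and given in electronic energy, in the gas phase, at B3LYP-D3(BJ)/def2-SVP. Also, by bond order is meant the Wiberg bond order in the IAO basis, by charge the IAO charge.

Along the path we keep our eyes on the pairs C2 and C6, C7 and C11. The point at 1% of the stretch of the path in which the bonds change has an electronic energy at B3LYP-D3(BJ)/def2-SVP in the gas phase of 7.6 kcal/mol above the complex of the two partners, with 2.64 Å for C2-C6 (bond order 0.05), 2.59 Å for C7-C11 (0.06).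

How high is the top of the climb? The calculation gives a barrier of 18.6 kcal/mol at B3LYP-D3(BJ)/def2-SVP in the gas phase, in electronic energy, above the complex of the two partners, and beside it stands a barrier of 20.7 kcal/mol at ωB97M-V/def2-TZVP//B3LYP-D3(BJ)/def2-SVP in the gas phase, in electronic energy, above the complex of the two partners.

Where on the path does this top lie? The transition state lies at 43% of the stretch of the path in which the bonds change. How far have the forming bonds come there? Early or late is judged here by the bond orders: on average the two forming bonds have come 32% of their way at the transition state (early under 40%, late over 60%), which makes it early; the place on the way, in per cent of the stretch, is a second measure. The path runs in one stage.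

Back to C2-C6 and C7-C11, at a point beyond the top. The point at 74% of the stretch of the path in which the bonds change has an electronic energy at B3LYP-D3(BJ)/def2-SVP in the gas phase of 2.4 kcal/mol below the complex of the two partners, with 1.92 Å for C2-C6 (bond order 0.71), 1.73 Å for C7-C11 (0.82). The path goes on beyond the point at 74% of that stretch: the energy there is still 30.8 kcal/mol above the minimum at the product end of the path. For the whole step we have a reaction energy of -33.2 kcal/mol at B3LYP-D3(BJ)/def2-SVP in the gas phase, in electronic energy, between the minima at the two ends of the path.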